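In `CC(=O)O[C:9]1=[CH:3][CH2:4][S:1](=O)(=O)[C@@H:6]1C>>CC(=O)O/[C:9]([CH:3]=[CH2:4])=[CH:6]\C.O=[S:1]=O`, the two bonds that have to break are C4-S1 and C6-S1, and what has to be made is double-bond character at C4-C3 and C9-C6.

As drawn, from left to right, this step is a cheletropic loss of sulfur dioxide from a 3-sulfolene to a diene.

What is the reactant? It is a five-membered ring of S1, C4, C3, C9 and C6, closed through sulfur at both of its carbon neighbours. S1 carries two oxygens, each by a double bond, and they stay on it through the step as drawn.

What sits on the ring carbons? C3 and C9 share the one carbon-carbon double bond of the ring. C3 bears one hydrogen. C9 bears the acetoxy group, joined through its ester oxygen. C4 is a methylene carbon bonded to S1. C6 stands between S1 and C9, bears one hydrogen and a methyl group, and is the one stereocentre of the reactant.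

How do the carbon-carbon bonds change? C3-C9 drops to a single bond. C4-C3 rises to a double bond, and C9-C6 rises to a double bond.

What is new in the products? The ring is gone, and S1 leaves with its two oxygens as sulfur dioxide. The other product is an open-chain diene. C4 is now its terminal methylene end, and C6 is a stereocentre no longer. C6 now bears its hydrogen and methyl group on a double bond, and the methyl group stands cis to the acetoxy oxygen on C9 as drawn.

Barriers from the reactant at its lowest located minimum, in electronic energy, in the gas phase, on geometries optimised at B3LYP-D3(BJ)/def2-SVP. +4.5 kcal/mol: by so much this step's barrier moves from B3LYP-D3(BJ)/def2-SVP, 18.9 kcal/mol, to B3LYP-D3(BJ)/def2-TZVP, 23.4 kcal/mol. Its class, 477 steps computed alike, has a median of +5.2 kcal/mol for that change, with eight of ten from +3.7 kcal/mol to +6.3 kcal/mol: this step lies inside that span. A next step of this class computed alike: its barrier at B3LYP-D3(BJ)/def2-SVP plus the class's median, give or take 1.5 kcal/mol, is what to expect at B3LYP-D3(BJ)/def2-TZVP: it held in eight of ten or more of these steps. For this step the sum is 24.1 kcal/mol and the barrier at B3LYP-D3(BJ)/def2-TZVP 23.4 kcal/mol: 0.7 kcal/mol apart, within the allowance. On the same geometries the more reliable ωB97M-V/def2-TZVP gives this step a barrier of 32.4 kcal/mol.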